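Start with the drawing: `CC(=O)/[CH:2]=[N+:8](/C)[O-:6].FC[C:5]#[CH:1]>>CC(=O)[C@@H:2]1[N:8](C)[O:6][C:5](CF)=[CH:1]1`. C2 carries an acetyl group and one hydrogen and is double-bonded to N8. N8 carries a methyl group and O6, with a positive formal charge on N8 and a negative one on O6. On the other partner, C5 carries a fluoromethyl group, and C1 is the terminal alkyne carbon with its hydrogen. The step drawn here, read from left to right, is a 1,3-dipolar cycloaddition of a nitrone to an alkyne. Two bonds form, C2-C1 and O6-C5. C2-N8 drops to a single bond. C1-C5, triple as drawn on the left, is the ring double bond on the right. The product ring holds five atoms: C2, N8, O6, C5 and C1. The saddle point studied here is the one with the acetyl carbonyl group s-trans to the C2-N8 double bond.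

How high should the climb be? The forecaster reasoned that the acetyl group would make the nitrone a somewhat better acceptor. It expected a weakly activated alkyne to push the barrier upward all the same. The forecaster pictured a linear alkyne that would have to bend, and it judged the barrier to be slightly above a typical alkene case. For the energy released, the forecaster reasoned that turning two pi bonds into two sigma bonds and closing a ring should be strongly exothermic. It expected more release from an alkyne than from an alkene, because alkyne pi bonds should be weaker and the product should keep a conjugated double bond.

The setting, unless another is named: electronic energy, ωB97M-V/def2-TZVP//B3LYP-D3(BJ)/def2-SVP, the gas phase, with a barrier measured from the separated molecules. For this saddle point the calculation finds a 9.2 kcal/mol barrier at ωB97M-V/def2-TZVP//B3LYP-D3(BJ)/def2-SVP in the gas phase, in electronic energy, above the separated molecules. The blind forecast of 14.0 kcal/mol for the barrier in electronic energy above the separated molecules at ωB97M-V/def2-TZVP//B3LYP-D3(BJ)/def2-SVP in the gas phase was 4.8 kcal/mol too high.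

Now the level of theory. One set of structures, the saddle point and the minima on both sides as optimised at B3LYP-D3(BJ)/def2-SVP, gives a barrier in electronic energy above the separated molecules in the gas phase of 5.6 kcal/mol at B3LYP-D3(BJ)/def2-SVP, 8.4 kcal/mol at M06-2X/6-311+G(d,p), 10.4 kcal/mol at M06-2X/def2-TZVP, 11.9 kcal/mol at ωB97X-D/def2-TZVP and 9.2 kcal/mol at ωB97M-V/def2-TZVP. Next come the shifts, one level at a time. Set against B3LYP-D3(BJ)/def2-SVP, M06-2X/6-311+G(d,p)//B3LYP-D3(BJ)/def2-SVP raises the barrier, counted from the separated molecules, by 2.8 kcal/mol; both barriers are in electronic energy in the gas phase. Next, set against B3LYP-D3(BJ)/def2-SVP, M06-2X/def2-TZVP//B3LYP-D3(BJ)/def2-SVP raises the barrier, counted from the separated molecules, by 4.8 kcal/mol; both barriers are in electronic energy in the gas phase. Then, set against B3LYP-D3(BJ)/def2-SVP, ωB97X-D/def2-TZVP//B3LYP-D3(BJ)/def2-SVP raises the barrier, counted from the separated molecules, by 6.3 kcal/mol; both barriers are in electronic energy in the gas phase.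

Where does the step lead? It closes to the ring `CC(=O)[C@H]1C=C(CF)ON1C`. The path ends with a reaction energy of -41.3 kcal/mol at B3LYP-D3(BJ)/def2-SVP in the gas phase, in electronic energy, between the minima at the two ends of the path. Then comes a reaction energy of -45.8 kcal/mol at ωB97M-V/def2-TZVP//B3LYP-D3(BJ)/def2-SVP in the gas phase, in electronic energy, between the minima at the two ends of the path. Beside it stands a reaction energy of -51.9 kcal/mol at ωB97M-V/def2-TZVP//B3LYP-D3(BJ)/def2-SVP in the gas phase, in electronic energy, between the separate, relaxed molecules of the two sides. On that quantity, the blind forecast of -41.0 kcal/mol for the reaction energy in electronic energy between the separate, relaxed molecules of the two sides at ωB97M-V/def2-TZVP//B3LYP-D3(BJ)/def2-SVP in the gas phase was 10.9 kcal/mol too high.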